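`c1ccc(O[C:3]([CH:7]=[C:9]=[O:6])=[O:1])cc1.FC(F)(F)[CH:10]=[O:2]`

Let us start with what sits where on the board. On the left, C3 carries the phenoxy group and a double bond to O1. C7 bears one hydrogen and links C3 to C9. C9 is the central ketene carbon, double-bonded to both C7 and O6. In the second molecule, C10 bears one hydrogen and the trifluoromethyl group, and it is double-bonded to O2. Written out, the whole step is `c1ccc(O[C:3]([CH:7]=[C:9]=[O:6])=[O:1])cc1.FC(F)(F)[CH:10]=[O:2]>>FC(F)(F)[C@@H:10]1[O:1][C:3](Oc2ccccc2)=[CH:7][C:9](=[O:6])[O:2]1`.

As drawn, from left to right, this step is a [4+2] cycloaddition of an alpha-oxoketene with a carbonyl compound to a 1,3-dioxin-4-one.

We can read the bookkeeping straight off the drawing. Two bonds form, O1-C10 and C9-O2. C3-C7 rises to a double bond, and C10-O2, C3-O1 and C7-C9 drop to single bonds. The molecule on the right carries a six-membered ring.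

What might we say from the structures alone? The forecaster reasoned that C9 would be the most electrophilic site of the ketene and that O2 would reach it with a lone pair. The forecaster thought the trifluoromethyl group would make C10 strongly electrophilic. It reasoned that negative charge would then gather on O1 and set O1 up to attack C10. The forecaster concluded that C9-O2 would form first and that O1-C10 would close afterwards. The path should then run in two stages through a single barrier. The forecaster argued that two reactive partners and an exothermic ring closure should place the transition state early. It guessed a figure for the barrier above the complex.

Now we walk the path from the reactant end, with our eyes on O1-C10 and C9-O2. Energies are given in electronic energy at B3LYP-D3(BJ)/def2-SVP in the gas phase, unless something else is named, and a barrier is counted from the complex of the two partners. The bond orders are of Wiberg's kind, in the IAO basis.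

We begin with the distances between O1 and C10 and between C9 and O2. 2% into the stretch of the path in which the bonds change, the electronic energy at B3LYP-D3(BJ)/def2-SVP in the gas phase stands at 4.5 kcal/mol above the complex of the two partners; O1-C10 is 2.30 Å long (bond order 0.09), C9-O2 is 2.47 Å long (0.05).

Where does the transition state lie? The transition state lies at 49% of the stretch of the path in which the bonds change. The calculation gives a 7.8 kcal/mol barrier in electronic energy above the complex of the two partners at B3LYP-D3(BJ)/def2-SVP in the gas phase. Beside it stands an 11.1 kcal/mol barrier in electronic energy above the complex of the two partners at ωB97M-V/def2-TZVP//B3LYP-D3(BJ)/def2-SVP in the gas phase. For the height, the blind forecast of 10.0 kcal/mol for the barrier in electronic energy above the complex of the two partners at B3LYP-D3(BJ)/def2-SVP in the gas phase came out 2.2 kcal/mol too high. The blind forecast that the transition state would be early holds: judged by how far the bond changes have come, the transition state is early.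

Do O1-C10 and C9-O2 change one after the other? The forecast that C9-O2 would change before O1-C10 along the path does not hold: along the path O1-C10 and C9-O2 change together. O1-C10 reaches half of its change at 64% of the stretch of the path in which the bonds change, and C9-O2 reaches half of its change at 67% of that stretch. As to the profile as a whole, the blind forecast that the path would run in two stages holds: the path runs in two stages through a single transition state, with no minimum between them.

We go on along the path and look again at O1-C10 and C9-O2. 75% into the stretch of the path in which the bonds change, the electronic energy at B3LYP-D3(BJ)/def2-SVP in the gas phase stands at 1.7 kcal/mol above the complex of the two partners; O1-C10 is 1.67 Å long (bond order 0.64), C9-O2 is 1.69 Å long (0.58).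

The point at 75% of that stretch is not the path's end: its energy stands 16.2 kcal/mol above the minimum at the product end of the path. Next comes a reaction energy in electronic energy between the minima at the two ends of the path at B3LYP-D3(BJ)/def2-SVP in the gas phase that comes to -14.5 kcal/mol.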